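What sits around the bonds that have to change? The step is drawn as `C[N:7]1[C:9](=[O:3])[C:1](=O)[C:2](Cl)=[C:6]1c1cccc(F)c1>>C/[N:7]=[C:6](\c1cccc(F)c1)[C:2](Cl)=[C:1]=O.[C-:9]#[O+:3]`. The ring has five atoms. N7 carries a methyl group and is joined to C9, a carbonyl carbon. C9 is joined to C1, a second carbonyl carbon. C2 bears the chlorine and C6 bears the fluorinated aryl ring, and these two share the ring double bond. As drawn, from left to right, this step is a loss of carbon monoxide from a pyrrole-2,3-dione to an imidoylketene. N7-C9 and C9-C1 break, and C9 leaves with O3 as carbon monoxide. C2-C6 drops to a single bond, while C1-C2 and N7-C6 each rise to a double bond.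

What should such a step cost? The forecaster reasoned that the bond between the adjacent carbonyls would be weak and would lower the barrier. It argued that the lone pair on N7 would pass smoothly into the new bond to C6. It expected the very stable carbon monoxide to help as well. The forecaster reasoned that two strong single bonds to one carbon would break with only partial compensation at the transition state. For the overall balance, the forecaster thought that a carbon-oxygen triple bond and two new double bonds would replace the two lost bonds.

Before any number means anything, its terms must be known. Unless something else is named, an energy here is an electronic energy at ωB97M-V/def2-TZVP on geometries from B3LYP-D3(BJ)/def2-SVP in the gas phase, and a barrier is counted from the reactant at its lowest located minimum. On those terms the calculation arrives at a 47.3 kcal/mol barrier in electronic energy above the reactant at its lowest located minimum at ωB97M-V/def2-TZVP//B3LYP-D3(BJ)/def2-SVP in the gas phase. The blind forecast of 38.0 kcal/mol for the barrier in electronic energy above the reactant at its lowest located minimum at ωB97M-V/def2-TZVP//B3LYP-D3(BJ)/def2-SVP in the gas phase lies 9.3 kcal/mol under the calculated value.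

Is that the only number for this saddle point? The kind of energy has to be named. Next comes a 43.6 kcal/mol barrier in electronic energy with zero-point energy above the reactant at its lowest located minimum at ωB97M-V/def2-TZVP//B3LYP-D3(BJ)/def2-SVP in the gas phase. The enthalpy entry is a 44.5 kcal/mol barrier in enthalpy above the reactant at its lowest located minimum at ωB97M-V/def2-TZVP//B3LYP-D3(BJ)/def2-SVP in the gas phase.

The free energy of activation is the free-energy difference between the saddle point and the reactant, the quantity that enters a rate. Its first form is a 41.9 kcal/mol barrier in free energy (harmonic, 1 atm) above the reactant at its lowest located minimum at ωB97M-V/def2-TZVP//B3LYP-D3(BJ)/def2-SVP in the gas phase. The treatment of the low modes yields a 42.6 kcal/mol barrier in free energy (low modes after Grimme, 1 atm) above the reactant at its lowest located minimum at ωB97M-V/def2-TZVP//B3LYP-D3(BJ)/def2-SVP in the gas phase. What of the standard state? The calculation has a 41.9 kcal/mol barrier in free energy (harmonic, 1 M) above the reactant at its lowest located minimum at ωB97M-V/def2-TZVP//B3LYP-D3(BJ)/def2-SVP in the gas phase, and beside it a 42.6 kcal/mol barrier in free energy (low modes after Grimme, 1 M) above the reactant at its lowest located minimum at ωB97M-V/def2-TZVP//B3LYP-D3(BJ)/def2-SVP in the gas phase.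

How much hangs on the method, with the geometries kept? The barrier in electronic energy above the reactant at its lowest located minimum in the gas phase, always with the saddle point and the minima on both sides as optimised at B3LYP-D3(BJ)/def2-SVP, comes to 50.4 kcal/mol at B3LYP-D3(BJ)/def2-SVP, 48.8 kcal/mol at B3LYP/6-31G(d), 50.3 kcal/mol at M06-2X/6-31G(d), 54.1 kcal/mol at PBE0-D3(BJ)/def2-TZVP and 47.3 kcal/mol at ωB97M-V/def2-TZVP. Each can be set beside the level that made the geometries. Set against B3LYP-D3(BJ)/def2-SVP, B3LYP/6-31G(d)//B3LYP-D3(BJ)/def2-SVP lowers the barrier, counted from the reactant at its lowest located minimum, by 1.6 kcal/mol, both in electronic energy in the gas phase. Then, set against B3LYP-D3(BJ)/def2-SVP, M06-2X/6-31G(d)//B3LYP-D3(BJ)/def2-SVP moves the barrier, counted from the reactant at its lowest located minimum, by 0.1 kcal/mol, which counts as about the same, both in electronic energy in the gas phase. And set against B3LYP-D3(BJ)/def2-SVP, PBE0-D3(BJ)/def2-TZVP//B3LYP-D3(BJ)/def2-SVP raises the barrier, counted from the reactant at its lowest located minimum, by 3.7 kcal/mol, both in electronic energy in the gas phase.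

Where does the step lead? The path has a 33.8 kcal/mol reaction energy in electronic energy between the minima at the two ends of the path at ωB97M-V/def2-TZVP//B3LYP-D3(BJ)/def2-SVP in the gas phase. The geometry's level has a 42.7 kcal/mol reaction energy in electronic energy between the minima at the two ends of the path at B3LYP-D3(BJ)/def2-SVP in the gas phase. The separated products have a 35.9 kcal/mol reaction energy in electronic energy between the separate, relaxed molecules of the two sides at ωB97M-V/def2-TZVP//B3LYP-D3(BJ)/def2-SVP in the gas phase. The blind forecast of 8.0 kcal/mol for the reaction energy in electronic energy between the separate, relaxed molecules of the two sides at ωB97M-V/def2-TZVP//B3LYP-D3(BJ)/def2-SVP in the gas phase lies 27.9 kcal/mol under the calculated value.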